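In `CCC[C:7]#[N+:9][N-:8]C.FC(F)(F)[N:1]=[CH2:6]>>CCC[C:7]1=[N:9][N:8](C)[CH2:6][N:1]1C(F)(F)F` two bonds have to be made, C7-N1 and N8-C6; the drawing shows none that breaks. C7-N9, drawn triple on the left, is drawn double on the right, and N1-C6 drops to a single bond. The step drawn here, read from left to right, is a 1,3-dipolar cycloaddition of a nitrile imine to an imine. Partner A is `CCC[C:7]#[N+:9][N-:8]C`, which bears C7, N8 and N9, and partner B is `[CH2:6]=[N:1]C(F)(F)F`, which bears N1 and C6. Both new bonds join an atom of one partner to an atom of the other. C7 carries a propyl chain, N8 a methyl group and N1 a trifluoromethyl group, while C6 is a methylene end. The product is a ring of five atoms, with N9 between C7 and N8.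

Which partner gives electrons to the other, and how much? The frontier orbitals are the place to start. Comparing the two pairings, the gap from the HOMO of partner A to the LUMO of partner B at B3LYP-D3(BJ)/def2-SVP, 4.0 eV, is smaller than the gap from the HOMO of partner B to the LUMO of partner A at B3LYP-D3(BJ)/def2-SVP, 8.2 eV. The charge on each partner at the saddle point comes next. Bond orders are Wiberg bond orders in the IAO basis and charges are IAO charges, at B3LYP-D3(BJ)/def2-SVP. Partner A has given up 0.22 e of charge at the transition state, and partner B has taken up 0.22 e of charge at the transition state. At one bonding atom, the path has N8 with a charge of -0.32 e at the reactant end of the path and N8 with a charge of -0.24 e at the transition state.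

How far apart are the reacting atoms at the saddle point? The optimised structure has C7-N1 at 2.41 Å and N8-C6 at 2.16 Å. The closed ring has C7-N1 measuring 1.43 Å at the product end of the path and N8-C6 measuring 1.46 Å. How much bonding has built up between those atoms? The bond order of C7-N1 at the transition state, 0.16, is smaller than that of N8-C6, 0.32. Among the bonds already drawn in the partners, the saddle point has a C7-N9 bond order of 2.21 at the transition state, an N1-C6 bond order of 1.60 and an N9-N8 bond order of 1.35.

How far has each new bond travelled on its way from the partners to the product? C7-N1 has covered 13% of the way to its product bond order at the transition state, and N8-C6 has covered 24% of the way to its product bond order. The two forming bonds have made 18% of their change in bond order on average, and the transition state is early. What motion carries the structure across the saddle point? The structure has a single imaginary frequency of 208i cm-1. C7-N1 makes up 47% of the stretching of the two forming bonds in the imaginary mode, and N8-C6 makes up 53% of the stretching of the two forming bonds in the imaginary mode. The path runs in one stage, with a synchronicity of 0.69 at the transition state.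

How high is the barrier, and where does the step end? Energies are given in electronic energy at ωB97M-V/def2-TZVP//B3LYP-D3(BJ)/def2-SVP in the gas phase and a barrier is counted from the complex of the two partners, unless something else is named. The calculation gives a barrier that comes to 2.3 kcal/mol in electronic energy above the complex of the two partners at ωB97M-V/def2-TZVP//B3LYP-D3(BJ)/def2-SVP in the gas phase. The step ends with a reaction energy that comes to -61.5 kcal/mol in electronic energy between the minima at the two ends of the path at ωB97M-V/def2-TZVP//B3LYP-D3(BJ)/def2-SVP in the gas phase.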